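Which bonds have to be made and which broken in `C1CC1[N+:7](=[CH2:4])[O-:5].COC(=O)C[C:1]#[CH:8]>>COC(=O)C[C:1]1=[CH:8][O:5][N:7](C2CC2)[CH2:4]1`?

As drawn, from left to right, this step is a 1,3-dipolar cycloaddition of a nitrone to an alkyne.

Two bonds have to be made, C4-C1 and O5-C8, and each joins an atom of one reactant to an atom of the other. Nothing leaves either molecule. What is lost instead is part of two multiple bonds: C4-N7 drops to a single bond, and C1-C8 drops to a double bond.

Now the molecules themselves. In the nitrone `[CH2:4]=[N+:7]([O-:5])C1CC1`, N7 carries a formal positive charge and O5 a formal negative one. C4 is a methylene end with two hydrogens, and the remaining substituent on N7 is a cyclopropyl group, a ring of three carbons. In the alkyne `[CH:8]#[C:1]CC(=O)OC`, C8 bears one hydrogen, while C1 bears a methylene group that leads on to a methyl ester group.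

The right side holds a single molecule, `COC(=O)C[C:1]1=[CH:8][O:5][N:7](C2CC2)[CH2:4]1`, with no formal charges. Its new ring has five atoms, and the ester-bearing methylene group now stands on a ring carbon, C1. In this ring, O5 is bonded to C8, and C4 now has C1 as a neighbour in place of its double bond partner's second bond.

The geometries come from B3LYP-D3(BJ)/def2-SVP and stay the same at both levels; the energies are electronic, in the gas phase; a reaction energy is the difference between the separate, relaxed molecules of the two sides.

This step's reaction energy is -49.8 kcal/mol at M06-2X/def2-TZVP and -52.6 kcal/mol at ωB97M-V/def2-TZVP; the shift is -2.8 kcal/mol.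

In this class, with 416 steps counted, shifts run from -3.7 kcal/mol to -1.9 kcal/mol in eight cases of ten, with a median of -2.8 kcal/mol; this step is among those counted and lies inside that span.

For a further step of this class, the reaction energy at ωB97M-V/def2-TZVP is estimated as the one at M06-2X/def2-TZVP less 2.8 kcal/mol; the margin is 0.9 kcal/mol (how far the span above reaches from its median); the margin tells how well the one level can stand in for the other in this class, not how accurate either is.

On this step -49.8 kcal/mol less 2.8 kcal/mol gives -52.6 kcal/mol, which is the value computed at ωB97M-V/def2-TZVP to the tenth.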